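Nothing changes in the bonding on either side of this step: same piperazine ring, same stereocentre carrying the hydroxamic acid, same methoxyphenyl sulfonyl group on the far ring nitrogen. Here is the molecule: `n1n[s:3][c:4]([C:5](=[O:2])[N:7]2[CH2:6][C@@H](C(NO)=O)N(C[CH2:1]2)S(c2ccc(cc2)OC)(=O)=O)c1C`. What happens here is a rotation around the bond from carbon to nitrogen of a tertiary amide. The axis is C5-N7. On one end sits the carbonyl carbon C5, carrying O2 and joined to C4 of a thiadiazole ring, where sulfur S3 is bonded to C4 and a methyl group sits on the neighbouring ring carbon. On the other end sits ring nitrogen N7, flanked by C1 and C6; C6 leads to the stereocentre, C1 to a plain methylene. The source of both energies and geometries is OrbMol v2, which is a neural network potential.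

The drawing leaves a few things open. Which ring carbon sits beside O2 at each end of the path? How far does C5-N7 stretch at the top, and does N7 pucker there? Does the thiadiazole stay put while the amide turns? How tall is the climb?

Torsions first. C1 and C6 trade places: C1 is on the side of O2 in the first minimum, C6 in the second minimum. At the transition state the torsion angle O2-C5-N7-C1 comes to 63°; it is about 0° in the first minimum and about 175° in the second minimum. The torsion angle O2-C5-N7-C6 is about 155° in the first minimum, -63° at the saddle point and about -5° in the second minimum. At the saddle point C1 and C6 straddle the carbonyl plane and lean toward O2.

Now the axis and its nitrogen. C5-N7 stands at 1.44 Å at the transition state, against 1.36 Å in the first minimum and 1.36 Å in the second minimum. The total of the bond angles around N7 moves from 357° through about 335° at the saddle to 360°.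

On to the carbonyl's other neighbour. The group joined through C5-C4 turns as well. At the saddle point the tilt about C5-C4, counted from flat, comes to about 0°; it is about 40° in the first minimum and about 65° in the second minimum. At the saddle point C5-C4 reads 1.47 Å; it is 1.49 Å in the first minimum and 1.50 Å in the second minimum.

Energies next. Barriers count from the starting form, in gas-phase electronic energy. This step carries a barrier of 13.7 kcal/mol. One initial conformer lies behind the barrier. End minus start comes to 0.8 kcal/mol, and the two count as level. Just one of the two ways over the top was followed. One last note for my own files, on where these numbers come from. The potential aims to copy ωB97M-V in def2-TZVPD.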